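`CC/[CH:2]=[N+:4](/C)[O-:8].NC(=O)[CH:1]=[CH2:3]`

Five atoms carry the whole change, and at the saddle point they stand in a ring: C2, N4 and O8 of one molecule, C1 and C3 of the other. What has to be known before any energy is quoted? To begin with, what the step is. The three-atom partner is `CC/[CH:2]=[N+:4](/C)[O-:8]`, with an ethyl group on C2, a methyl group and a formal positive charge on N4, and a formal negative charge on O8. The two-carbon partner is `NC(=O)[CH:1]=[CH2:3]`, in which C1 bears the primary amide group and C3 is the methylene end. The product is `CC[C@H:2]1[N:4](C)[O:8][C@H:1](C(N)=O)[CH2:3]1`.

Reading the drawings from left to right, C2-C3 forms and O8-C1 forms. C2-N4 drops to a single bond, and C3-C1 drops to a single bond. Both formal charges are gone in the product, whose ring keeps the amide group on the carbon next to oxygen. The sceptic notes the arrangement at the saddle point as the calculation has it: endo, with the amide carbonyl group s-cis to the reacting C3-C1 double bond.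

Next question: a barrier at which level, and counted from where? For everything below, barriers are counted from the separated molecules; unless something else is named they are given in electronic energy, in the gas phase, at B3LYP-D3(BJ)/def2-SVP. The saddle point and the minima on both sides were optimised at that level, and every other level named here is a single point on those structures.

How does the number change when only the level is exchanged? Take the same functional name without its dispersion term and with the other basis set: going from B3LYP-D3(BJ)/def2-SVP to B3LYP/6-31G(d)//B3LYP-D3(BJ)/def2-SVP, in electronic energy in the gas phase, raises the barrier, counted from the separated molecules, by 7.8 kcal/mol. What does the dispersion term alone do? Here at B3LYP-D3(BJ)/def2-SVP, in electronic energy, the D3(BJ) dispersion term lowers the barrier, counted from the separated molecules, by 8.2 kcal/mol. And with the dispersion term kept while the basis set is exchanged, going from B3LYP-D3(BJ)/def2-SVP to B3LYP-D3(BJ)/6-31G(d)//B3LYP-D3(BJ)/def2-SVP, in electronic energy in the gas phase, moves the barrier, counted from the separated molecules, by 0.4 kcal/mol, which counts as about the same. Two further levels remain on the list. For one of them, going from B3LYP-D3(BJ)/def2-SVP to PBE0-D3(BJ)/def2-SVP//B3LYP-D3(BJ)/def2-SVP, in electronic energy in the gas phase, lowers the barrier, counted from the separated molecules, by 1.6 kcal/mol. For the other, going from B3LYP-D3(BJ)/def2-SVP to ωB97X-D/def2-SVP//B3LYP-D3(BJ)/def2-SVP, in electronic energy in the gas phase, raises the barrier, counted from the separated molecules, by 2.2 kcal/mol.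

Shifts are differences; a reader who meets a barrier in a paper meets the value itself. What, then, are the values? In full, with the saddle point and the minima on both sides kept as optimised at B3LYP-D3(BJ)/def2-SVP, the barrier in electronic energy above the separated molecules in the gas phase comes to 2.1 kcal/mol at B3LYP-D3(BJ)/def2-SVP, 10.0 kcal/mol at B3LYP/6-31G(d), 10.3 kcal/mol at B3LYP/def2-SVP, 1.7 kcal/mol at B3LYP-D3(BJ)/6-31G(d), 0.5 kcal/mol at PBE0-D3(BJ)/def2-SVP and 4.3 kcal/mol at ωB97X-D/def2-SVP.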